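How high is the barrier of `COC[N:5]=[N+:3]=[N-:6].COC(OC)[C:4]#[CH:9]>>COC[n:5]1[n:3][n:6][cH:9][c:4]1C(OC)OC`, and what do the forming bonds and the transition state look like?

The forecaster saw the structures, the bonds that change, the level and the medium, and it saw no number from the calculation. As drawn, from left to right, this step is a 1,3-dipolar cycloaddition of an azide to an alkyne. Partner A is `COC[N:5]=[N+:3]=[N-:6]`, which bears N3, N5 and N6, and partner B is `[CH:9]#[C:4]C(OC)OC`, which bears C4 and C9.

The drawing settles the connections. In partner A, N5 is bonded to the methoxymethyl group and doubly to N3. N3 bears the positive formal charge and N6 bears the negative one. In partner B, C4 and C9 share the triple bond. C9 carries a hydrogen, and C4 carries the carbon with the two methoxy groups. Two bonds form, N5-C4 and N6-C9, and the product is a five-membered ring of N5, N3, N6, C9 and C4. The carbon with the two methoxy groups therefore ends up on the ring atom next to N5.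

The forecaster reasoned that this saturated carbon with its two oxygens would activate the alkyne only mildly. It expected the alkyne to behave close to an unactivated terminal one. The forecaster thought the azide an ordinary alkyl azide. The forecaster reasoned from thermal additions of this kind to a single figure for the barrier above the complex. It expected extra cost at the N5-C4 end, where the substituted nitrogen would meet the substituted carbon. That cost should place the barrier in the upper part of its range. The forecaster mistook N6 for the more nucleophilic end, which in an azide is the substituted nitrogen, here N5. It also reasoned that C9 would be the less hindered and more electrophilic end. The forecaster expected N6-C9 to be the shorter forming bond at the transition state, and it expected N5-C4 to be the longer. The forecaster concluded that both bonds would be partly formed and that the transition state would be central.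

Now the calculation, beginning with the forming bonds at the saddle point. The optimised structure has N5-C4 at 2.19 Å at the transition state. The forecast of 2.35 Å for N5-C4 was 0.16 Å too long. The other forming bond stands with N6-C9 at 2.16 Å. The forecast of 2.15 Å for N6-C9 was 0.01 Å too short, which counts as a hit. The product has N5-C4 at 1.37 Å at the product end of the path and N6-C9 at 1.36 Å.

How far have the bonds come at the saddle point? The bond orders are of Wiberg's kind, in the IAO basis and the charges are IAO charges, at B3LYP-D3(BJ)/def2-SVP. The bond order of N5-C4 at the transition state, 0.27, and that of N6-C9, 0.31, are about the same. The bonds that the partners bring along stand at an N5-N3 bond order of 1.46 at the transition state, an N3-N6 bond order of 2.12 and a C4-C9 bond order of 2.55. N5-C4 has covered 21% of the way to its product bond order, and N6-C9 has covered 23% of the way to its product bond order. The two forming bonds have made 22% of their change in bond order on average. The blind forecast that the transition state would be central does not hold: the saddle point is early. At the transition state, N6-C9 and N5-C4 are about equally far along, and the step has a synchronicity of 0.96 at the transition state. Along the path the bonds change in one stage.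

That leaves the energy. Energies are given in electronic energy at ωB97M-V/def2-TZVP//B3LYP-D3(BJ)/def2-SVP in the gas phase and a barrier is counted from the complex of the two partners, unless something else is named. The whole step comes with a reaction energy that comes to -70.2 kcal/mol in electronic energy between the minima at the two ends of the path at ωB97M-V/def2-TZVP//B3LYP-D3(BJ)/def2-SVP in the gas phase. The climb divides into the cost of bringing each partner into its transition-state shape and the interaction between the two. The 18.3 kcal/mol of electronic energy to distort partner A, the 7.9 kcal/mol of electronic energy to distort partner B and the electronic interaction energy of -16.0 kcal/mol between them add up to the barrier of 10.2 kcal/mol in electronic energy above the separated molecules at B3LYP-D3(BJ)/def2-SVP in the gas phase. The height that the question asks for is a barrier of 21.8 kcal/mol in electronic energy above the complex of the two partners at ωB97M-V/def2-TZVP//B3LYP-D3(BJ)/def2-SVP in the gas phase. The blind forecast of 25.0 kcal/mol for the barrier in electronic energy above the complex of the two partners at ωB97M-V/def2-TZVP//B3LYP-D3(BJ)/def2-SVP in the gas phase was 3.2 kcal/mol too high.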